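`CCC[C:1]#[C:7][C:3](C)(C)[O:6][S:2]C`

The ring to keep in view: at the saddle point the reacting atoms C1, C7, C3, O6 and S2 form a ring of five. The step as drawn is `CCC[C:1]#[C:7][C:3](C)(C)[O:6][S:2]C>>CCC[C:1](=[C:7]=[C:3](C)C)[S@:2](C)=[O:6]`. As drawn, from left to right, this step is a [2,3]-sigmatropic rearrangement of a propargylic sulfenate to an allenyl sulfoxide.

Reading the left side: C3 carries two methyl groups and is bonded to O6 and to C7, C7 is triply bonded to C1, C1 carries the propyl chain, and S2 holds O6 and a methyl group. On the right, S2 sits on C1 and O6 is bonded to sulfur alone, while C1, C7 and C3 stand in a row joined by two double bonds. So C1-S2 forms and C3-O6 breaks. C7-C3 rises to a double bond, O6-S2 gains double-bond character, and C1-C7 is drawn triple on the left and double on the right.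

The saddle point and the minima on both sides were optimised at B3LYP-D3(BJ)/def2-SVP in the gas phase, and every other level in these notes is a single point on those geometries. How high is the barrier at that level, and on which side of zero does the reaction energy lie? How far do both numbers differ from level to level?

For the energies, unless the sentence names something else, read every energy as electronic energy at B3LYP-D3(BJ)/def2-SVP in the gas phase and every barrier as measured from the reactant at its lowest located minimum. The calculation gives a 20.2 kcal/mol barrier at B3LYP-D3(BJ)/def2-SVP in the gas phase, in electronic energy, above the reactant at its lowest located minimum. The step comes with a reaction energy of 7.6 kcal/mol at B3LYP-D3(BJ)/def2-SVP in the gas phase, in electronic energy, between the reactant and the product, each at its lowest located minimum.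

Now the functionals, on the same basis set. Next on my list is a 22.0 kcal/mol barrier at B3LYP/def2-SVP//B3LYP-D3(BJ)/def2-SVP in the gas phase, in electronic energy, above the reactant at its lowest located minimum, and beside it stands a reaction energy of 7.0 kcal/mol at B3LYP/def2-SVP//B3LYP-D3(BJ)/def2-SVP in the gas phase, in electronic energy, between the reactant and the product, each at its lowest located minimum. From B3LYP-D3(BJ)/def2-SVP to B3LYP/def2-SVP//B3LYP-D3(BJ)/def2-SVP the barrier, counted from the reactant at its lowest located minimum, rises by 1.8 kcal/mol; both barriers are in electronic energy in the gas phase.

Then comes a 21.5 kcal/mol barrier at PBE0-D3(BJ)/def2-SVP//B3LYP-D3(BJ)/def2-SVP in the gas phase, in electronic energy, above the reactant at its lowest located minimum. Its partner is a reaction energy of 6.2 kcal/mol at PBE0-D3(BJ)/def2-SVP//B3LYP-D3(BJ)/def2-SVP in the gas phase, in electronic energy, between the reactant and the product, each at its lowest located minimum. From B3LYP-D3(BJ)/def2-SVP to PBE0-D3(BJ)/def2-SVP//B3LYP-D3(BJ)/def2-SVP the barrier, counted from the reactant at its lowest located minimum, rises by 1.3 kcal/mol; both barriers are in electronic energy in the gas phase.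

Now two other basis sets, keeping the functional of the geometry's own level. One single point yields an 18.7 kcal/mol barrier at B3LYP-D3(BJ)/6-31G(d)//B3LYP-D3(BJ)/def2-SVP in the gas phase, in electronic energy, above the reactant at its lowest located minimum, paired with a reaction energy of 4.6 kcal/mol at B3LYP-D3(BJ)/6-31G(d)//B3LYP-D3(BJ)/def2-SVP in the gas phase, in electronic energy, between the reactant and the product, each at its lowest located minimum. From B3LYP-D3(BJ)/def2-SVP to B3LYP-D3(BJ)/6-31G(d)//B3LYP-D3(BJ)/def2-SVP the barrier, counted from the reactant at its lowest located minimum, falls by 1.5 kcal/mol; both barriers are in electronic energy in the gas phase.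

The other single point yields a 14.2 kcal/mol barrier at B3LYP-D3(BJ)/def2-TZVP//B3LYP-D3(BJ)/def2-SVP in the gas phase, in electronic energy, above the reactant at its lowest located minimum. For the step as a whole, note a reaction energy of -4.9 kcal/mol at B3LYP-D3(BJ)/def2-TZVP//B3LYP-D3(BJ)/def2-SVP in the gas phase, in electronic energy, between the reactant and the product, each at its lowest located minimum. From B3LYP-D3(BJ)/def2-SVP to B3LYP-D3(BJ)/def2-TZVP//B3LYP-D3(BJ)/def2-SVP the barrier, counted from the reactant at its lowest located minimum, falls by 6.0 kcal/mol; both barriers are in electronic energy in the gas phase.

Closing the list, a new functional and a new basis set at once: here I have a 22.5 kcal/mol barrier at ωB97M-V/def2-TZVP//B3LYP-D3(BJ)/def2-SVP in the gas phase, in electronic energy, above the reactant at its lowest located minimum. The matching entry is a reaction energy of 0.3 kcal/mol at ωB97M-V/def2-TZVP//B3LYP-D3(BJ)/def2-SVP in the gas phase, in electronic energy, between the reactant and the product, each at its lowest located minimum. From B3LYP-D3(BJ)/def2-SVP to ωB97M-V/def2-TZVP//B3LYP-D3(BJ)/def2-SVP the barrier, counted from the reactant at its lowest located minimum, rises by 2.3 kcal/mol; both barriers are in electronic energy in the gas phase.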